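The bonds to make and to break come first, so we write the step on the board: `C/[N:8]=[C:3](\c1ccc(-c2cccc(F)c2)cc1)[N:1]=[N+:2]=[N-:4]>>C[n:8]1[c:3](-c2ccc(-c3cccc(F)c3)cc2)[n:1][n:2][n:4]1`. We read one new bond here, N8-N4, and it closes a ring of five atoms: N8, C3, N1, N2 and N4. No bond is marked for breaking outright. On the left, C3-N1 is drawn single, while N8-C3 and N2-N4 are drawn double; on the right, all three stand in the ring. N2 carries the positive formal charge on the left and N4 the negative one. The methyl group sits on N8 and the aryl group on C3, on both sides of the arrow.

As drawn, from left to right, this step is an azide-tetrazole ring closure.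

We take the saddle point and the minima on both sides as optimised at B3LYP-D3(BJ)/def2-SVP, in gas phase; every other level is a single point on those geometries. How high is the saddle point above the reactant? Which way does each of the other levels shift that barrier, and by how much? Before any energy, we fix the convention: energies are given in electronic energy at B3LYP-D3(BJ)/def2-SVP in the gas phase, unless something else is named, and a barrier is counted from the reactant at its lowest located minimum.

We begin with the dispersion term: in the calculation, at B3LYP-D3(BJ)/def2-SVP, in electronic energy, the D3(BJ) dispersion term moves the barrier, counted from the reactant at its lowest located minimum, by 0.6 kcal/mol, which counts as about the same. Next we take the basis sets: set against B3LYP-D3(BJ)/def2-SVP, B3LYP-D3(BJ)/6-31G(d)//B3LYP-D3(BJ)/def2-SVP lowers the barrier, counted from the reactant at its lowest located minimum, by 1.4 kcal/mol, both in electronic energy in the gas phase. The second of them is this: set against B3LYP-D3(BJ)/def2-SVP, B3LYP-D3(BJ)/def2-TZVP//B3LYP-D3(BJ)/def2-SVP moves the barrier, counted from the reactant at its lowest located minimum, by 0.7 kcal/mol, which counts as about the same, both in electronic energy in the gas phase. Then we write up the levels with other functionals: set against B3LYP-D3(BJ)/def2-SVP, PBE0-D3(BJ)/def2-SVP//B3LYP-D3(BJ)/def2-SVP moves the barrier, counted from the reactant at its lowest located minimum, by 0.5 kcal/mol, which counts as about the same, both in electronic energy in the gas phase. The last level on our board gives a shift as well: set against B3LYP-D3(BJ)/def2-SVP, ωB97X-D/6-311+G(d,p)//B3LYP-D3(BJ)/def2-SVP raises the barrier, counted from the reactant at its lowest located minimum, by 1.2 kcal/mol, both in electronic energy in the gas phase.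

Now we turn to the barriers themselves, as computed: on the geometries optimised at B3LYP-D3(BJ)/def2-SVP, the saddle point's and those of the minima on both sides, the barrier in electronic energy above the reactant at its lowest located minimum in the gas phase comes to 13.1 kcal/mol at B3LYP-D3(BJ)/def2-SVP, 13.6 kcal/mol at B3LYP/def2-SVP, 11.6 kcal/mol at B3LYP-D3(BJ)/6-31G(d), 13.8 kcal/mol at B3LYP-D3(BJ)/def2-TZVP, 13.6 kcal/mol at PBE0-D3(BJ)/def2-SVP and 14.3 kcal/mol at ωB97X-D/6-311+G(d,p).

What about the two sides of the arrow, in the same order of levels? Left to right, the step comes out with a -18.1 kcal/mol reaction energy in electronic energy between the separate, relaxed molecules of the two sides at B3LYP-D3(BJ)/def2-SVP in the gas phase. With the dispersion term taken off, the calculation has a -17.9 kcal/mol reaction energy in electronic energy between the separate, relaxed molecules of the two sides at B3LYP/def2-SVP//B3LYP-D3(BJ)/def2-SVP in the gas phase. Exchanging the basis set, we write down a -20.8 kcal/mol reaction energy in electronic energy between the separate, relaxed molecules of the two sides at B3LYP-D3(BJ)/6-31G(d)//B3LYP-D3(BJ)/def2-SVP in the gas phase and a -16.7 kcal/mol reaction energy in electronic energy between the separate, relaxed molecules of the two sides at B3LYP-D3(BJ)/def2-TZVP//B3LYP-D3(BJ)/def2-SVP in the gas phase. The remaining two levels give a -23.0 kcal/mol reaction energy in electronic energy between the separate, relaxed molecules of the two sides at PBE0-D3(BJ)/def2-SVP//B3LYP-D3(BJ)/def2-SVP in the gas phase and a -22.7 kcal/mol reaction energy in electronic energy between the separate, relaxed molecules of the two sides at ωB97X-D/6-311+G(d,p)//B3LYP-D3(BJ)/def2-SVP in the gas phase.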